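At the reactant end of the path no bond has begun to change, and all the atoms of the step lie in one molecule. The reaction as drawn is `C[C@@H:8]1[CH:9]=[C:5](C(F)F)[CH2:7][C:6](=O)[O:3]1>>C/[CH:8]=[CH:9]/[C:5](C(F)F)=[CH2:7].O=[C:6]=[O:3]`. The step drawn here, read from left to right, is a retro-hetero-Diels-Alder loss of carbon dioxide from a 3,6-dihydro-2-pyranone to a diene. The reactant `C[C@@H:8]1[CH:9]=[C:5](C(F)F)[CH2:7][C:6](=O)[O:3]1` has a ring of six atoms, which runs O3, C6, C7, C5, C9, C8 and back to O3. C6 is a carbonyl carbon: it bears an oxygen outside the ring, which carries no label, and it is bonded to the ring oxygen O3 and to the methylene carbon C7. C7 links C6 to C5. C5 and C9 share the one carbon-carbon double bond of the ring. C5 bears the difluoromethyl group, whose carbon holds two fluorines and one hydrogen, and C9 bears one hydrogen. C8 stands between C9 and O3; it bears a methyl group and one hydrogen, and it is the one stereocentre as drawn. Two bonds of the ring break: C7-C6 and C8-O3. These cuts divide the ring into a piece of two atoms, C6 and O3, and a chain of four carbons, C7, C5, C9 and C8. The other four ring bonds each change their order. O3-C6 rises to a double bond, so C6 carries two double bonds to oxygen, and the piece of two atoms leaves as carbon dioxide, `O=[C:6]=[O:3]`. In the chain, C7-C5 rises to a double bond, C9-C8 rises to a double bond, and C5-C9 drops to a single bond. The chain is then the diene `[CH2:7]=[C:5](/[CH:9]=[CH:8]/C)C(F)F`. Its methylene end C7 keeps two hydrogens, and C5 keeps the difluoromethyl group. C8 keeps its methyl group and its hydrogen, and the product is drawn with that methyl group trans to C5 across C9-C8. C8 is then an alkene carbon, and the stereocentre is gone. No pair of atoms that stands apart in the reactant becomes bonded in this step. Counted from the minimum at the reactant end of the path, the energies are electronic, at B3LYP-D3(BJ)/def2-SVP in the gas phase; how far a bond has come is measured by the share made of its change in Wiberg bond order from end to end of the path. The step has a barrier of 36.9 kcal/mol and a reaction energy of +0.3 kcal/mol. The saddle point has C7-C6 at 1.76 Å (bond order 0.63) and C8-O3 at 2.23 Å (bond order 0.25). At the saddle point the two breaking bonds have come 54% of their way on the mean; its class, 409 steps computed alike, has a median of 53%, with eight of ten from 50% to 56%: this step lies inside that span. These steps split at their median reaction energy, -0.4 kcal/mol: the half with the lower reaction energies has its saddle points at a median of 53%, the other half at 54%: within a point of each other: in this class the two halves do not part; this step is of the half with the higher reaction energies. Three classes computed alike, in the order of their median reaction energies, each with that median and with the median of how far the bonds have come at its saddle points: a 1,3-dipolar cycloaddition of a nitrile sulfide to an alkyne, 205 steps: -75.4 kcal/mol, 18%; a [2+2] cycloaddition of two ketenes to a cyclobutane-1,3-dione, 68 steps: -27.8 kcal/mol, 39%; this step's class, 409 steps: -0.4 kcal/mol, 53%. In 0 of every 100 steps of this step's class the bond that stands in C7-C6's place is further along at the saddle point than the one in C8-O3's, in 100 the other way round; in 0 the two are level or no call can be made; in this step C8-O3 is the further along. In this step's class the bonds have come within 3 points of the class's median in eight of ten or more of the steps: so much to allow for on a next step of the class.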